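The dimethoxymethyl member: `[CH2:2]=[NH+:4][CH2-:8].COC(OC)[CH:6]=[CH2:1]>>COC(OC)[C@@H:6]1[CH2:8][NH:4][CH2:2][CH2:1]1` The tert-butyl member: `[CH2:2]=[NH+:4][CH2-:8].CC(C)(C)[CH:6]=[CH2:1]>>CC(C)(C)[C@@H:6]1[CH2:8][NH:4][CH2:2][CH2:1]1`

Taken from left to right as drawn, each of the two reactions is a 1,3-dipolar cycloaddition of an azomethine ylide to an alkene.

The left-hand side of both reactions holds the same azomethine ylide, a chain of the three heavy atoms C2, N4 and C8, with a positive formal charge on N4 and a negative one on C8. Beside it stands an alkene whose terminal carbon C1 is a methylene and whose other carbon C6 bears a substituent. The right-hand side of each reaction is a single molecule built on a saturated ring of five atoms, running C1, C2, N4, C8, C6. This ring contains two bonds that the left-hand side does not have: C2-C1 and C8-C6. C2-N4 drops to a single bond, and C1-C6 drops to a single bond. Both formal charges are gone, and N4 is a neutral ring nitrogen. The one group that is changed stands on C6: in the dimethoxymethyl member it is a carbon bearing two methoxy groups and one hydrogen, in the tert-butyl member a carbon bearing three methyl groups. On each side of each reaction this group is bonded directly to C6, an atom whose bonds change: an alkene carbon on the left-hand side, a ring carbon joined to C1 and C8 on the right-hand side.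

The reaction energies compared are electronic ones, for the gas phase; which member has the lower, that is the more negative, reaction energy is said only for differences above 1.0 kcal/mol; either member's reaction energy is a difference between the separate, relaxed molecules of the two sides: right-hand side less left-hand side; the same structures, those optimised at B3LYP-D3(BJ)/def2-SVP, are used at both levels.

The dimethoxymethyl member's reaction energy at M06-2X/def2-TZVP amounts to -73.2 kcal/mol, the tert-butyl member's to -68.8 kcal/mol, so that the dimethoxymethyl member lies 4.4 kcal/mol lower.

At ωB97M-V/def2-TZVP the dimethoxymethyl member shows a reaction energy of -76.1 kcal/mol, the tert-butyl member one of -72.1 kcal/mol; the dimethoxymethyl member's reaction energy is the lower of the two, by 4.0 kcal/mol.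

On paper, the tert-butyl member's reaction forwards and the dimethoxymethyl member's backwards add up to an exchange, whose energy is the tert-butyl member's reaction energy less the dimethoxymethyl member's.

Putting ωB97M-V/def2-TZVP in place of M06-2X/def2-TZVP shifts the dimethoxymethyl member's reaction energy by -2.9 kcal/mol and the tert-butyl member's by -3.3 kcal/mol; the difference between the two changes by 0.4 kcal/mol, from +4.4 kcal/mol to +4.0 kcal/mol.

The count for this class covers 603 pairs built from 487 reactions: signs aside, the median is 4.4 kcal/mol for a reaction energy's shift and 0.3 kcal/mol for a difference's change, and 0.7 kcal/mol bounds the change in eight pairs out of ten; of 473 pairs with a lower member at M06-2X/def2-TZVP, that member is still the lower at ωB97M-V/def2-TZVP in 445, the other one in none, and the call is too close in 28; the pairs counted for the class include this pair.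

Looking ahead to the next pair of this class, take the difference as it stands at M06-2X/def2-TZVP and use that value at ωB97M-V/def2-TZVP: eight pairs out of ten stay within 0.7 kcal/mol; in 445 of the 473 ranked pairs the lower member stays the same; single reaction energies are shifted at least twice as much, 4.4 kcal/mol against 0.3 kcal/mol in the median; agreement between the two settings is counted; the accuracy of either level is a separate matter.

In this pair the difference changes by 0.4 kcal/mol, within the rule's 0.7 kcal/mol; the dimethoxymethyl member stays the lower member, at M06-2X/def2-TZVP and at ωB97M-V/def2-TZVP.

How often such an estimate holds was counted on some computed cases of the class; for further cases it may hold less often.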